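`O=[C:3]=[CH2:7].C[C:9](F)=[C:4]=O`

Two bonds have to be made, C7-C4 and C3-C9, and the drawing marks none as broken outright. In `[CH2:7]=[C:3]=O`, C7-C3 drops to a single bond. In `C[C:9](F)=[C:4]=O`, C9-C4 drops to a single bond. What does each carbon bring? C7 is the methylene end of the one ketene and C3 is its central carbon, which bears an oxygen. C4 is the central carbon of the other ketene, also bearing an oxygen, and C9 is the end that carries a methyl group and a fluorine. The two new bonds therefore join unlike pairs: C7-C4 links a methylene end to a central carbon, and C3-C9 links a central carbon to the substituted end. The drawn product `C[C:9]1(F)[C:3](=O)[CH2:7][C:4]1=O` holds a four-membered ring. That ring runs C9, C3, C7, C4 and back to C9, with a carbonyl group at C3 and another at C4. The step drawn here, read from left to right, is a [2+2] cycloaddition of two ketenes to a cyclobutane-1,3-dione.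

What has to be known beyond this? Three things. How high is the climb? Where on the path does the transition state lie? Do the two new bonds change together or one after the other? The drawing gives the two ends of the step and stops there. Answers have to come from the computed path. The level is B3LYP-D3(BJ)/def2-SVP in the gas phase and the energies are given in electronic energy, unless something else is named; a barrier is counted from the complex of the two partners. Bond orders are Wiberg bond orders in the IAO basis and charges are IAO charges.

Begin on the climb toward the summit. The things to look at there are the two contacts C7-C4 and C3-C9, each with its distance and its bond order. 25% into the stretch of the path in which the bonds change, the electronic energy at B3LYP-D3(BJ)/def2-SVP in the gas phase stands at 6.6 kcal/mol above the complex of the two partners; C7-C4 is 1.91 Å long (bond order 0.44), C3-C9 is 2.89 Å long (0.03).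

The next thing to pin down is the height of the summit itself. The calculation has it as an 8.7 kcal/mol barrier in electronic energy above the complex of the two partners at B3LYP-D3(BJ)/def2-SVP in the gas phase. A second level, applied to the same geometry, gives an 11.5 kcal/mol barrier in electronic energy above the complex of the two partners at ωB97M-V/def2-TZVP//B3LYP-D3(BJ)/def2-SVP in the gas phase.

A height alone leaves the position open, so where on the stretch does this summit stand? The transition state comes at 46% of the stretch of the path in which the bonds change.

Now the matter of sequence, which a sceptic will want settled bond by bond. Do the two contacts move as a pair? Along the path C7-C4 changes before C3-C9. A statement of that kind deserves figures behind it, one for each bond. C7-C4 reaches half of its change at 26% of the stretch of the path in which the bonds change, and C3-C9 reaches half of its change at 66% of that stretch.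

One more place remains to be inspected, on the other side of the summit. The same two contacts are again what to look at, distance and bond order for each. 99% into the stretch of the path in which the bonds change, the electronic energy at B3LYP-D3(BJ)/def2-SVP in the gas phase stands at 13.9 kcal/mol below the complex of the two partners; C7-C4 is 1.52 Å long (bond order 0.95), C3-C9 is 1.71 Å long (0.79). At 99% of that stretch the path is not yet at its end: the energy there lies 16.3 kcal/mol above the minimum at the product end of the path. The step as a whole has a -30.2 kcal/mol reaction energy in electronic energy between the minima at the two ends of the path at B3LYP-D3(BJ)/def2-SVP in the gas phase.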